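The structures as drawn are `CC(C)(NC(=O)NS(=O)(=O)c1c[n:2]ccc1NCc1ccccc1)C.C[CH2:3][Br:1]>>N(C(C)(C)C)C(NS(=O)(c1c[n+:2]([CH2:3]C)ccc1NCc1ccccc1)=O)=O.[Br-:1]`. N2 is a ring nitrogen with no substituent in the reactant, and both ring carbons bonded to it bear hydrogen. One of those carbons is bonded to the ring carbon that carries the sulfonyl group, whose chain runs on through a urea unit to a tert-butyl group. The benzylamino group stands on the ring carbon opposite N2. C3, on the other partner, bears a methyl group, two hydrogens and Br1. In the product N2-C3 forms, C3-Br1 breaks, N2 carries a formal positive charge, and bromide stands apart as an anion. The change drawn is a halide displacement at carbon by a pyridine-type nitrogen. How high is the barrier of this step? Which kind of energy does a quoted figure refer to, and from which zero is it counted?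

This discussion fixes the setting: gas-phase electronic energy, with barriers measured from the separate molecules, unless noted. A neural network potential named OrbMol v2 supplied the energies and coordinates. For the saddle point of this step, the computation returns a barrier that comes to 26.8 kcal/mol above the isolated molecules, in electronic energy. The next kind of energy available for this case is free energy, which brings a barrier that comes to 39.6 kcal/mol above the separated molecules, in free energy (298 K, 1 atm, low modes after Grimme). The treatment of low modes after Grimme gives each vibration an entropy between that of a harmonic oscillator and that of a free rotor, closer to the rotor the softer the vibration, while zero-point energy and enthalpy stay harmonic. The barrier measured from the separate molecules rises by 12.8 kcal/mol when free energy is used instead of electronic energy. A single starting conformer stands behind the barrier.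

From where is the barrier counted? Two partners offer two zeros: the separated molecules, or the two molecules held together in one structure. The same saddle point shows a barrier that comes to 29.8 kcal/mol above the complex of the two partners, in electronic energy. From the complex of the two partners the electronic barrier is 3.0 kcal/mol higher than from the isolated molecules. The counterpart to that figure is a barrier that comes to 31.7 kcal/mol above the complex of the two partners, in free energy. The potential imitates ωB97M-V with def2-TZVPD.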